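In `CO[C:3](=[O:1])[CH-:7][N+:8]#[C:4]c1ccco1>>CO[c:3]1[o:1][c:4](-c2ccco2)[n:8][cH:7]1` the one bond to make is C4-O1, and no bond has to break outright.

Start with the left side. O1 is the carbonyl oxygen of the ester group, double-bonded to C3, and C3 also carries the methoxy group. C3 is joined to C7, which bears the formal negative charge and one hydrogen. C7 is joined to N8, which bears the formal positive charge, and N8 is tied to C4 by a triple bond. C4 carries the furan ring, which stands unchanged on both sides of the arrow.

The right side holds a new five-membered ring next to the furan ring, and it has no formal charges. Going round that ring, O1 is bonded to C3 and to C4, C3 to C7, C7 to N8, and N8 back to C4. Written with localised bonds, C3-O1 drops to a single bond and C7-C3 rises to a double bond. C4-N8 is a triple bond on the left and a ring bond on the right. The methoxy group on C3 and the hydrogen on C7 stay where they are.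

The step drawn here, read from left to right, is a ring closure of a C-acyl nitrile ylide to an oxazole.

What is open is how C4-O1 builds along the path and what energy goes with it. Bond orders are Wiberg bond orders in the IAO basis. The setting, unless another is named: electronic energy, B3LYP-D3(BJ)/def2-SVP, the gas phase, with a barrier measured from the minimum at the reactant end of the path. The path runs in one stage.

Where does the transition state lie? The transition state is reached at 48% of the stretch of the path in which the bonds change. The atoms to watch are C4 and O1. 48% of the way along the stretch of the path in which the bonds change, the electronic energy at B3LYP-D3(BJ)/def2-SVP in the gas phase lies 8.8 kcal/mol above the minimum at the reactant end of the path; C4-O1 measures 2.07 Å (bond order 0.31).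

How high is the barrier? The climb comes out as a barrier that comes to 8.8 kcal/mol in electronic energy above the minimum at the reactant end of the path at B3LYP-D3(BJ)/def2-SVP in the gas phase, with a barrier that comes to 6.8 kcal/mol in electronic energy above the minimum at the reactant end of the path at ωB97M-V/def2-TZVP//B3LYP-D3(BJ)/def2-SVP in the gas phase beside it.

How far has the bond change come at the transition state? Judged by how far the bond change has come at the transition state, 27% (under 40% early, over 60% late), the transition state is early; the per cent of the stretch says where it lies on the way, which is another measure.

At what point of the stretch is C4-O1 half changed? C4-O1 is half changed at 65% of the stretch of the path in which the bonds change.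

Back to the gap between C4 and O1. 98% of the way along the stretch of the path in which the bonds change, the electronic energy at B3LYP-D3(BJ)/def2-SVP in the gas phase lies 8.2 kcal/mol below the minimum at the reactant end of the path; C4-O1 measures 1.42 Å (bond order 0.98). From the point at 98% of that stretch the energy has 9.7 kcal/mol yet to fall to the minimum at the product end of the path. The calculation gives a reaction energy that comes to -17.9 kcal/mol in electronic energy between the minima at the two ends of the path at B3LYP-D3(BJ)/def2-SVP in the gas phase. B3LYP-D3(BJ)/def2-SVP puts this step's reaction energy too high: on the same geometries ωB97M-V/def2-TZVP gives -25.0 kcal/mol.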